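The question is which bonds change in the step `C[O:6][CH:3](C=O)[NH:1][CH2:9]C>>[H]/[N:1]=[CH:3]\C=O.C[O:6][CH2:9]C` and how far its barrier is corrected. The reactant is an aldehyde, and the carbon next to its formyl group is C3, which bears one hydrogen, the oxygen O6 and the nitrogen N1. O6 carries a methyl group and is the oxygen of a methoxy group on C3. N1 carries one hydrogen and an ethyl group, and C9 is the methylene carbon of that ethyl group, with a methyl group as its other end. No formal charge is drawn on any atom. The bonds that change in this step: a carbon-oxygen bond forms, a carbon-nitrogen bond breaks, a carbon-oxygen bond breaks and a carbon-nitrogen single bond becomes a double bond; the members of its class, steps that start from one molecule, drawn from two public data sets and recomputed here, share this pattern. The sorting looks at the changing bonds and at which of them share an atom, at nothing beyond in the molecule; the members hold up to 10 non-hydrogen atoms.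

Both O6 and N1 are bonded to C3, and each of them also has a second carbon on it. O6-C3 breaks, and C9-N1 breaks. C9-O6 forms, and C3-N1 rises to a double bond. At the saddle point C9, O6, C3 and N1 form a ring of four atoms. The product side holds two molecules. One is ethyl methyl ether, where O6 now bears the ethyl group beside its methyl group. The other is an imine, where C3 now bears its hydrogen, the formyl group and the double bond to N1, and where N1 now bears one hydrogen and no ethyl group.

B3LYP-D3(BJ)/def2-SVP for energies, geometries and harmonic frequencies alike, an ideal gas at 298.15 K and 1 atm; in this class one molecule passes through the saddle point, and barriers count from the minimum at the reactant end of the path. To the electronic barrier are added the changes in zero-point energy and thermal enthalpy and the entropy term, which is minus the temperature times the change in entropy. -3.6 kcal/mol: that is the correction of this step, whose barrier is 85.7 kcal/mol in electronic energy and 82.1 kcal/mol in free energy. Taken alone the entropy term amounts to -0.1 kcal/mol; with one molecule, translation is kept and rotation nearly so, and what changes is vibration. 134 steps of the class are counted: their median correction is -2.9 kcal/mol, and four of five run from -4.4 kcal/mol to -1.5 kcal/mol; this step's correction lies inside that range. Taking 2.9 kcal/mol off the electronic barrier of each of these steps gave the one in free energy to within 1.5 kcal/mol in at least four cases in five: the margin to keep. On this step the rule predicts 82.8 kcal/mol, the calculation finds 82.1 kcal/mol, 0.7 kcal/mol away, inside the margin.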